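Which bonds change in `N[CH:4]([C:7](=O)C[CH:8]=[O:5])[NH2:3]>>[H]/[N:3]=[CH:4]/N.O=[C:7]1C[CH:8]1[OH:5]`, how far apart are its barriers in two kinds of calculation, and what does that say for a next step of its class? As drawn, C4 carries two amino groups, one of them N3 with its hydrogen H3, and one hydrogen of its own, and it is bonded to the ketone carbon C7; a methylene group links C7 to the aldehyde carbon C8, whose oxygen is O5. In this step a carbon-carbon bond forms, a hydrogen-oxygen bond forms, a carbon-carbon bond breaks, a hydrogen-nitrogen bond breaks, a carbon-nitrogen single bond becomes a double bond and a carbon-oxygen double bond becomes a single bond; the steps of its class, steps that start from one molecule, taken from a public data set and computed anew, all share this pattern of bonds between the same elements. Of a structure only the changing bonds, and which of them have an atom in common, decide on membership; 10 non-hydrogen atoms is the largest member's size. C4-C7 breaks, and the open chain comes apart into two molecules. In the same step N3-H3 breaks and O5-H3 forms, which carries H3 from the nitrogen to the aldehyde oxygen. C7-C8 forms, C8-O5 drops to a single bond, and C4-N3 rises to a double bond. At the saddle point the six reacting atoms C4, C7, C8, O5, H3 and N3 form a ring of six atoms. One product is formamidine, in which C4 bears a hydrogen, the other amino group and the new double bond to N3, and N3 bears one hydrogen. The other is a hydroxycyclopropanone: C7-C8 closes its new ring of three carbon atoms, C7 bears the ketone oxygen, and C8 bears the hydroxyl group with O5 and H3. Both barriers are electronic energies in the gas phase, counted from the minimum at the reactant end of the path, on geometries from B3LYP-D3(BJ)/def2-SVP. From B3LYP/def2-SVP to B3LYP-D3(BJ)/def2-SVP this step's barrier goes from 56.2 kcal/mol to 56.5 kcal/mol: by +0.3 kcal/mol. Of its class 60 steps are computed alike: for them that move has a median of -0.8 kcal/mol, and eight of ten lie between -2.0 kcal/mol and +0.3 kcal/mol: this step lies at the upper edge of that span. The class's median move, -0.8 kcal/mol, is smaller than the allowance, so it is the allowance that counts; for a next step computed alike expect the barrier at B3LYP-D3(BJ)/def2-SVP within 1.2 kcal/mol of its barrier at B3LYP/def2-SVP plus the class's median: the sum lay that near in eight of ten or more of the steps counted. Taken as it is, this step's barrier at B3LYP/def2-SVP misses the one at B3LYP-D3(BJ)/def2-SVP by 0.3 kcal/mol; with the median added the sum reads 55.4 kcal/mol and misses by 1.1 kcal/mol: within the allowance; here the barrier at B3LYP/def2-SVP taken as it is lies nearer than the sum. This step is itself among the 60 steps counted. B3LYP-D3(BJ)/def2-SVP puts this step's barrier too low: on the same geometries ωB97M-V/def2-TZVP gives 64.5 kcal/mol.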